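How high is the barrier of this step, and what exactly is that number counted from?

Let us begin with the drawing: `C[S:3][O:7][C:2]1([C:6]#[C:5]c2ccc(C#N)cc2)CCC1>>C[S@:3](=[O:7])[C:5](c1ccc(C#N)cc1)=[C:6]=[C:2]1CCC1`. On the left, S3 carries a methyl group and is bonded to O7. O7 in turn sits on C2, a carbon of a cyclobutane ring. C2 also carries the alkyne carbon C6, and the other alkyne carbon, C5, bears a phenyl ring with a cyano group at its para position.

As drawn, from left to right, this step is a [2,3]-sigmatropic rearrangement of a propargylic sulfenate to an allenyl sulfoxide.

Comparing the two sides, C5-S3 forms and C2-O7 breaks. C6-C2 and O7-S3 gain double-bond character, and C5-C6 drops to a double bond. The ring at the transition state holds the five atoms C2, O7, S3, C5 and C6.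

What might one work out from this alone? The forecaster reasoned that the cyanophenyl group on C5 would help the barrier, since it should support partial charge and radical character there. It argued that C2-O7 should break easily and that the new sulfur-oxygen bond should be strong. It thought this gain would be the main driving force, and it expected the change from alkyne to allene to offset part of it. The forecaster concluded that the step should be clearly downhill even after paying for the allene and its ring end.

Now to your question, and first the convention: unless something else is named, barriers are counted from the reactant at its lowest located minimum and given in electronic energy, in the gas phase, at ωB97M-V/def2-TZVP//B3LYP-D3(BJ)/def2-SVP. The calculation finds a barrier that comes to 21.6 kcal/mol above the reactant at its lowest located minimum, in electronic energy at ωB97M-V/def2-TZVP//B3LYP-D3(BJ)/def2-SVP in the gas phase. The blind forecast of 18.0 kcal/mol for the barrier in electronic energy above the reactant at its lowest located minimum at ωB97M-V/def2-TZVP//B3LYP-D3(BJ)/def2-SVP in the gas phase was 3.6 kcal/mol too low.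

You also asked about the starting point. Another one belongs to the path itself, which has a barrier that comes to 21.6 kcal/mol above the minimum at the reactant end of the path, in electronic energy at ωB97M-V/def2-TZVP//B3LYP-D3(BJ)/def2-SVP in the gas phase.

Next comes the level of theory. Keeping the structures of the saddle point and of the minima on both sides as B3LYP-D3(BJ)/def2-SVP gave them, the barrier in electronic energy above the reactant at its lowest located minimum in the gas phase is 21.3 kcal/mol at B3LYP-D3(BJ)/def2-SVP, 22.4 kcal/mol at B3LYP/6-31G(d), 16.2 kcal/mol at B3LYP-D3(BJ)/def2-TZVP, 20.9 kcal/mol at PBE0-D3(BJ)/def2-SVP and 21.6 kcal/mol at ωB97M-V/def2-TZVP. Each of these can be set against the level that made the geometries. Take the first pair: from B3LYP-D3(BJ)/def2-SVP to B3LYP/6-31G(d)//B3LYP-D3(BJ)/def2-SVP the barrier, counted from the reactant at its lowest located minimum, rises by 1.1 kcal/mol; both barriers are in electronic energy in the gas phase. The second pair is this one: from B3LYP-D3(BJ)/def2-SVP to B3LYP-D3(BJ)/def2-TZVP//B3LYP-D3(BJ)/def2-SVP the barrier, counted from the reactant at its lowest located minimum, falls by 5.1 kcal/mol; both barriers are in electronic energy in the gas phase. For the third, from B3LYP-D3(BJ)/def2-SVP to PBE0-D3(BJ)/def2-SVP//B3LYP-D3(BJ)/def2-SVP the barrier, counted from the reactant at its lowest located minimum, moves by 0.4 kcal/mol: the two values count as about the same; both barriers are in electronic energy in the gas phase.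

Where does the step lead? The path ends with a reaction energy of 2.4 kcal/mol between the minima at the two ends of the path, in electronic energy at ωB97M-V/def2-TZVP//B3LYP-D3(BJ)/def2-SVP in the gas phase. The same path carries a reaction energy of 9.6 kcal/mol between the minima at the two ends of the path, in electronic energy at B3LYP-D3(BJ)/def2-SVP in the gas phase. The overall step has a reaction energy of 2.4 kcal/mol between the reactant and the product, each at its lowest located minimum, in electronic energy at ωB97M-V/def2-TZVP//B3LYP-D3(BJ)/def2-SVP in the gas phase. The blind forecast of -17.0 kcal/mol for the reaction energy in electronic energy between the reactant and the product, each at its lowest located minimum at ωB97M-V/def2-TZVP//B3LYP-D3(BJ)/def2-SVP in the gas phase was 19.4 kcal/mol too low. By experiment this kind of rearrangement runs downhill, even where a calculation makes it uphill: in solution, propargylic sulfenates as a rule turn wholly into the allenyl sulfoxides.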